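The forecaster's first look falls on the drawn change, `FC(F)/[CH:4]=[CH:7]\[O:3][CH2:1][C:9]#[CH:6]>>FC(F)[C@H:4]([CH:6]=[C:9]=[CH2:1])[CH:7]=[O:3]`. On the left, O3 joins C7 to the methylene carbon C1, and C1 carries the alkyne unit, with C9 next to it and C6 as the terminal carbon. C7 is doubly bonded to C4, and C4 bears the difluoromethyl group. On the right, C7 and O3 make up an aldehyde group, and C4 carries that group, the difluoromethyl group and C6. The atoms C6, C9 and C1 now make up an allene with a methylene end at C1. As drawn, from left to right, this step is a propargyl Claisen-type [3,3]-sigmatropic rearrangement to an allene. The chain C4, C7, O3, C1, C9, C6 counts six atoms, and its two ends are joined in the product. C4-C6 forms and O3-C1 breaks. C7-O3 rises to a double bond and C4-C7 drops to a single bond. C1-C9 rises to a double bond, while C9-C6 goes from triple to double.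

The forecaster reasoned that the step would trade a carbon-oxygen single bond and a carbon-carbon pi bond for a strong carbonyl pi bond. It reasoned that the allene would be less stabilised than a simple alkene, which should push the barrier up slightly. The forecaster judged the difluoromethyl group on C4 to be mildly electron-withdrawing. It argued that C4 would have to acquire partial positive or radical character during bond formation, so the group should raise the barrier slightly. The forecaster inferred a figure for the barrier in free energy from these effects. The forecaster expected a long forming bond C4-C6 and a partially stretched breaking bond O3-C1. It expected both partial bonds to have comparable order, so the transition state should lie about midway along the path and look neither like the reactant nor like the product. The forecaster inferred a distance for each of these two bonds.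

The calculated path now takes up these questions in turn. The level is ωB97M-V/def2-TZVP//B3LYP-D3(BJ)/def2-SVP in the gas phase and the energies are given in free energy (low modes after Grimme, 1 atm), unless something else is named; a barrier is counted from the minimum at the reactant end of the path. The step comes with a -22.3 kcal/mol reaction energy in free energy (low modes after Grimme, 1 atm) between the minima at the two ends of the path at ωB97M-V/def2-TZVP//B3LYP-D3(BJ)/def2-SVP in the gas phase. The saddle point on this path has a single imaginary frequency of 521i cm-1, and along the path the bonds change in one stage. The medium is the next question. Going from the gas phase to the SMD (solvation model based on density) continuum model of acetonitrile at B3LYP-D3(BJ)/def2-SVP, in electronic energy, moves the barrier, counted from the reactant at its lowest located minimum, by 0.8 kcal/mol, which counts as about the same. Going from the gas phase to the SMD (solvation model based on density) continuum model of toluene at B3LYP-D3(BJ)/def2-SVP, in electronic energy, moves the barrier, counted from the reactant at its lowest located minimum, by 0.1 kcal/mol, which counts as about the same. Returning to the gas phase, on the geometries optimised at B3LYP-D3(BJ)/def2-SVP, the saddle point's and those of the minima on both sides, the barrier in free energy (low modes after Grimme, 1 atm) above the minimum at the reactant end of the path in the gas phase comes to 26.0 kcal/mol at B3LYP-D3(BJ)/def2-SVP, 23.2 kcal/mol at B3LYP-D3(BJ)/6-31G(d), 26.1 kcal/mol at B3LYP-D3(BJ)/def2-TZVP, 27.4 kcal/mol at PBE0-D3(BJ)/def2-SVP and 30.7 kcal/mol at ωB97M-V/def2-TZVP. The blind forecast of 31.0 kcal/mol for the barrier in free energy (low modes after Grimme, 1 atm) above the minimum at the reactant end of the path at ωB97M-V/def2-TZVP//B3LYP-D3(BJ)/def2-SVP in the gas phase was 0.3 kcal/mol too high, which counts as a hit.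

The two bonds that the drawing marks for change come next. The path opens with an O3-C1 distance of 1.42 Å at the reactant end of the path, and the saddle point has an O3-C1 distance of 1.79 Å at the transition state. The forecast of 1.95 Å for O3-C1 was 0.16 Å too long. On the carbon-carbon side, the optimised structure has a C4-C6 distance of 2.22 Å. For that distance, the forecast of 2.25 Å for C4-C6 was 0.03 Å too long, which counts as a hit. The new bond closes the path with a C4-C6 distance of 1.52 Å at the product end of the path.

The remaining question concerns the bonding at the saddle point, and charges are IAO charges and bond orders are Wiberg bond orders in the IAO basis, at B3LYP-D3(BJ)/def2-SVP. The two bonds marked in the drawing have a C4-C6 bond order of 0.31 at the transition state and an O3-C1 bond order of 0.52. These lie further apart than the comparable orders that the forecaster expected, with O3-C1 the higher. The unit around C7 has a C7-O3 bond order of 1.35 and a C4-C7 bond order of 1.49. The unit around C9 has a C1-C9 bond order of 1.35 and a C9-C6 bond order of 2.46. The atomic charges add two pairs of numbers. For O3 the calculation sets a charge of -0.32 e on O3 at the reactant end of the path beside a charge of -0.39 e on O3 at the transition state. For C1 it sets a charge of -0.05 e on C1 at the reactant end of the path beside a charge of -0.11 e on C1 at the transition state. Progress along the path can be stated per bond: C4-C6 has made 32% of its change in bond order, and O3-C1 has made 44% of its change in bond order. In the same terms, the two forming and breaking bonds have made 38% of their change in bond order on average, with a synchronicity of 0.84 at the transition state. The motion across the barrier divides as well: C4-C6 makes up 40% of the stretching of the two forming and breaking bonds in the imaginary mode, and O3-C1 makes up 60% of the stretching of the two forming and breaking bonds in the imaginary mode. As to the position of the saddle point along the path, the blind forecast that the transition state would be central does not hold: the saddle point is early.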